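`CO[c:6]1o[cH:1][cH:4][cH:2]1.C[N:5]=[O:8]>>CO[C@@:6]12O[C@@H:1]([CH:4]=[CH:2]1)[O:8][N:5]2C`

As drawn, a furan ring bearing a methoxy group meets nitrosomethane, whose nitrogen and oxygen are joined by a double bond. Two bonds form, C6-N5 and C1-O8, and the product is a bicycle with an oxygen bridge. The reacting atoms make a ring of six atoms at the transition state, which is endo.

For the furan and the nitroso compound, at the reactant end of the path the two partners lie side by side in one complex.

Reactant end of the path, transition state, product end: in that order, the labelled atoms' IAO charges, at B3LYP-D3(BJ)/def2-SVP, in e: C6 0.37, 0.44, 0.46; C2 -0.27, -0.19, -0.17; C4 -0.19, -0.18, -0.17; C1 0.01, 0.14, 0.26; N5 0.06, -0.01, -0.12; O8 -0.24, -0.39, -0.33.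

O8 is the terminal oxygen of the nitroso group, bonded to nitrogen alone in the drawing; among the labelled atoms O8 has become more negative by 0.15 e on the way to the transition state, more than any other.

C1 is the ring carbon next to the furan oxygen that carries a hydrogen, opposite the carbon with the methoxy group; the largest shift toward positive charge among the labelled atoms on the way to the transition state is C1's: 0.13 e.

Bond by bond, the Wiberg order (IAO basis, at B3LYP-D3(BJ)/def2-SVP) at the reactant end of the path, the transition state, the product end: C6-N5 0.03, 0.67, 0.89; C1-O8 0.03, 0.35, 0.90; C2-C4 1.26, 1.53, 1.88; C6-C2 1.50, 1.07, 0.97; C4-C1 1.63, 1.32, 0.99; N5-O8 1.88, 1.30, 0.96.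

C6-N5 joins the methoxy-bearing carbon of the furan to the nitrogen with the methyl group, and C1-O8 joins the other carbon beside the ring oxygen to the nitroso oxygen. In the calculation, among the bonds that form or break the one furthest along at the transition state is C6-N5, which forms, at 75% of its change in bond order; the one least far along is C1-O8, which forms, at 37%.

The synchronicity at the transition state is 0.66: it is counted only over the bonds that form or break (C6-N5 and C1-O8), not over those that only change their order, and 1 would mean that all of them have gone through the same share of their change in bond order.

The Wiberg orders of an atom's own changing bonds, summed at the reactant end of the path, then at the transition state, then at the product end: O8 (C1-O8 and N5-O8): 1.91, 1.65, 1.86, with its lowest value at the transition state; C1 (C1-O8 and C4-C1): 1.66, 1.67, 1.89, with a value at the transition state that is neither its lowest nor its highest by as much as 0.10.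

For the closing of the oxygen-bridged bicycle from the furan and the nitroso compound, the calculation gives a barrier of 13.0 kcal/mol in electronic energy above the separated molecules at ωB97M-V/def2-TZVP//B3LYP-D3(BJ)/def2-SVP in the gas phase.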